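Start with the groups on and next to the reacting atoms in this drawing: `C[N+:4]([C-:6](c1ccccc1Cl)[CH:3]=[CH2:8])=[CH2:1]>>C[N:4]1[C:6](c2ccccc2Cl)=[CH:3][CH2:8][CH2:1]1`. As drawn, from left to right, this step is a 1,5-electrocyclisation of a C-vinyl azomethine ylide. The nitrogen, N4, carries a methyl group and the formal positive charge, and it stands between two carbons. On one side is C1, a methylene end joined to N4 by a double bond; it bears two hydrogens and no substituent. On the other side is C6, which carries the formal negative charge. Besides N4, C6 holds two groups: a phenyl ring with a chlorine on the ring carbon next to the point of attachment, and the vinyl group made up of C3 and C8. C3 bears one hydrogen, and C8, the outer end of the vinyl group, is a second methylene end. The chain therefore runs C1, N4, C6, C3, C8, five atoms in a row with a methylene group at each terminus. The chlorophenyl ring and the methyl group are no part of this chain, and none of their bonds change. The two methylene ends join: the C1-C8 bond forms and closes the chain into a ring. In the same step, N4-C1 drops to a single bond, C3-C8 drops to a single bond, and C6-C3 rises to a double bond. The product, `C[N:4]1[CH2:1][CH2:8][CH:3]=[C:6]1c1ccccc1Cl`, is a neutral five-membered ring with its one double bond at C6-C3. N4 now bears three single bonds, to the methyl group, C1 and C6, and C1 and C8 are both ring methylene carbons. Gas phase, electronic energies, barriers from the reactant at its lowest located minimum; the geometries come from B3LYP-D3(BJ)/def2-SVP. 12.5 kcal/mol at B3LYP/def2-SVP, 13.0 kcal/mol at B3LYP-D3(BJ)/def2-SVP: this step's barrier moves by +0.5 kcal/mol between the two. That move has a median of -0.5 kcal/mol in its class (93 steps computed alike) and runs from -1.0 kcal/mol to +0.1 kcal/mol in eight of ten: this step lies over the upper end of that span. The class's median move, -0.5 kcal/mol, is small: what counts on a next step of this class computed alike is the allowance: the barrier at B3LYP/def2-SVP with the median added came within 0.6 kcal/mol of the barrier at B3LYP-D3(BJ)/def2-SVP in eight of ten or more of these steps. This step's own sum, 12.0 kcal/mol, misses its barrier at B3LYP-D3(BJ)/def2-SVP by 1.0 kcal/mol: more than the allowance; taken as it is, the barrier at B3LYP/def2-SVP misses that at B3LYP-D3(BJ)/def2-SVP by 0.5 kcal/mol; this step is itself among the 93 steps counted.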